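I need the bonds that have to be made and broken, and I read them off the labelled reaction: `FC(F)C1(C(F)F)CC[C:7](=[O+:9][O-:8])CC1>>FC(F)C1(C(F)F)CC[C:7]2(CC1)[O:8][O:9]2`. C7-O8 forms. C7-O9 drops to a single bond. No bond is drawn as breaking. O9 is bonded to C7 and to O8. O9 carries the formal positive charge and O8 the formal negative charge. The left side has a six-membered carbon ring. One ring carbon bears two difluoromethyl groups. C7 stands across the ring from that carbon. The right side keeps that ring and adds a three-membered ring of one carbon and two oxygens. The two rings share one carbon. The two difluoromethyl groups are drawn alike on both sides.

The step drawn here, read from left to right, is a closure of a carbonyl oxide to a dioxirane.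

I fix my two conventions now, ahead of any number. By bond order is meant the Wiberg bond order in the IAO basis, by charge the IAO charge. Energies are given in electronic energy at B3LYP-D3(BJ)/def2-SVP in the gas phase and a barrier is counted from the minimum at the reactant end of the path, unless something else is named.

Where does the transition state lie? The transition state is reached at 0% of the stretch of the path in which the bonds change. How far has the forming bond C7-O8 come at that point? At the transition state the forming bond stands at 5% of its change in bond order; under 40% counts as early and over 60% as late, so it is early; the per cent of the stretch measures something else, the place on the way. How high is the transition state? The calculation gives a 23.1 kcal/mol barrier above the minimum at the reactant end of the path, in electronic energy at B3LYP-D3(BJ)/def2-SVP in the gas phase. Beside it stands a 20.7 kcal/mol barrier above the minimum at the reactant end of the path, in electronic energy at ωB97M-V/def2-TZVP//B3LYP-D3(BJ)/def2-SVP in the gas phase. The path runs in one stage.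

Now I follow the path onward. I keep my eye on C7-O8. At what place on the stretch is the change in that bond half done? C7-O8 is half changed at 40% of the stretch of the path in which the bonds change. What do the length and bond order of C7-O8 show at the next point I pick? At 49% of the stretch of the path in which the bonds change, the electronic energy at B3LYP-D3(BJ)/def2-SVP in the gas phase is 13.1 kcal/mol above the minimum at the reactant end of the path, with C7-O8 at 1.77 Å (bond order 0.67).

C7-O9 is the other bond in this step, and I keep it in view. What do C7-O8 and its bond order show at the point I pick after that? At 95% of that stretch the energy is -7.4 kcal/mol, with C7-O8 at 1.48 Å (bond order 0.88).

The path goes on beyond the point at 95% of that stretch: the energy there is still 11.1 kcal/mol above the minimum at the product end of the path. The step has a reaction energy that comes to -18.5 kcal/mol between the minima at the two ends of the path, in electronic energy at B3LYP-D3(BJ)/def2-SVP in the gas phase.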